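`CC(=O)[C:3]#[N+:9][N-:2]C.CC(=O)[C:7]#[CH:6]`

An acetyl group sits on C3 and a methyl group on N2 in the reactant `CC(=O)[C:3]#[N+:9][N-:2]C`. C3 is triply bonded to N9, N9 bears the formal positive charge, and N2 bears the formal negative charge. N9 carries no group of its own and stands between C3 and N2. Its partner, `CC(=O)[C:7]#[CH:6]`, has an acetyl group on C7, while C6, the other end of the carbon-carbon triple bond, carries a hydrogen. The product as drawn is `CC(=O)[c:3]1[n:9][n:2](C)[cH:6][c:7]1C(C)=O`, and it holds a five-membered ring with two neighbouring nitrogen atoms. No formal charge remains in it. Going round that ring, C3 is bonded to N9, N9 to N2, N2 to C6, C6 to C7, and C7 back to C3. The two acetyl groups therefore stand on the neighbouring ring atoms C3 and C7, and the methyl group stands on N2, next to C6, which keeps its hydrogen. Two bonds form, C3-C7 and N2-C6, and each joins one end of the chain C3, N9, N2 to one end of the triple bond of the partner. C3-N9 and C7-C6 are triple bonds in the reactants as drawn and ring bonds in the product.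

As drawn, from left to right, this step is a 1,3-dipolar cycloaddition of a nitrile imine to an alkyne.

For all the numbers that come, here the level is B3LYP-D3(BJ)/def2-SVP in the gas phase, energies are told in electronic energy and a barrier is measured from the complex of the two partners, save where something else is named. For the bonds along the way, the bond orders are of Wiberg's kind, in the IAO basis.

Where does the transition state lie? The transition state lies at 21% of the stretch of the path in which the bonds change. The atoms to look at there are the pairs C3, C7 and N2, C6: 21% into the stretch of the path in which the bonds change, the electronic energy at B3LYP-D3(BJ)/def2-SVP in the gas phase stands at 10.0 kcal/mol above the complex of the two partners; C3-C7 is 2.36 Å long (bond order 0.19), N2-C6 is 2.40 Å long (0.19). How far have the two forming bonds come at the transition state? The two forming bonds have made 14% of their change in bond order at the transition state, on average: by that measure (under 40% early, over 60% late) it is early; where it lies on the way, in per cent of the stretch, is another measure. How high does the transition state stand? The calculation gives a barrier that comes to 10.0 kcal/mol in electronic energy above the complex of the two partners at B3LYP-D3(BJ)/def2-SVP in the gas phase, beside a barrier that comes to 11.0 kcal/mol in electronic energy above the complex of the two partners at ωB97M-V/def2-TZVP//B3LYP-D3(BJ)/def2-SVP in the gas phase.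

The same pairs of atoms, C3, C7 and N2, C6, are the ones to read at the next point of the path. 50% into the stretch of the path in which the bonds change, the electronic energy at B3LYP-D3(BJ)/def2-SVP in the gas phase stands at 6.4 kcal/mol below the complex of the two partners; C3-C7 is 1.92 Å long (bond order 0.66), N2-C6 is 2.09 Å long (0.57). The point at 50% of that stretch is not the path's end: its energy stands 101.4 kcal/mol above the minimum at the product end of the path. The whole step has a -107.8 kcal/mol reaction energy in electronic energy between the minima at the two ends of the path at B3LYP-D3(BJ)/def2-SVP in the gas phase.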